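`C[C@@:4]1([C:3](=O)c2ccccc2)[CH:8]=[CH:5][CH:9]=[CH:7]1`

The bond C3-C8 has to be made and the bond C3-C4 has to be broken in `C[C@@:4]1([C:3](=O)c2ccccc2)[CH:8]=[CH:5][CH:9]=[CH:7]1>>C[C:4]1=[CH:7][CH:9]=[CH:5][C@H:8]1[C:3](=O)c1ccccc1`. As drawn, from left to right, this step is a [1,5]-sigmatropic shift of an acyl group around a cyclopentadiene ring.

In the reactant the five ring atoms run C4, C8, C5, C9, C7 and back to C4. C4 is the one ring carbon that carries no hydrogen and belongs to neither ring double bond. It bears a methyl group and a benzoyl group, whose carbonyl carbon is C3, and its two ring neighbours are C8 and C7. The two ring double bonds are C8-C5 and C9-C7, joined through the single bond C5-C9. C3 bears the carbonyl oxygen and the phenyl ring, and it keeps both through the step. C8, the atom that receives the benzoyl group, bears one hydrogen and stands next to C4. C7, on the other side of C4, bears one hydrogen as well, and C5 and C9 bear one each.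

In the step C3-C8 forms and C3-C4 breaks. The benzoyl group passes from C4 to the neighbouring C8, and the ring remains a ring of the same five carbons. The bonds of the ring change as well. C4-C7 rises to a double bond. C5-C9 rises to a double bond. C8-C5 drops to a single bond. C9-C7 drops to a single bond.

In the product the ring double bonds are therefore C4-C7 and C5-C9. C4 keeps the methyl group as its one substituent outside the ring and now belongs to a double bond. C8 bears its hydrogen and the benzoyl group, and it is the one ring carbon that belongs to neither double bond. The product is drawn with one stereocentre, C8; the reactant has none, as the stereo mark on C4 arises only from the atom labels.

The reacting atoms are C3, the carbon that moves, and C4 and C8, the ring carbons it leaves and reaches. The methyl group stands on C4, the phenyl ring and the carbonyl oxygen stand on C3, and one hydrogen stands on C8.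

Counted from the minimum at the reactant end of the path, the energies are electronic, at B3LYP-D3(BJ)/def2-SVP in the gas phase; how far a bond has come is measured by the share made of its change in Wiberg bond order from end to end of the path. 20.6 kcal/mol is the barrier, -5.0 kcal/mol the reaction energy. The saddle point in numbers: C3-C8 1.91 Å (bond order 0.43) and C3-C4 1.91 Å (bond order 0.43). On the mean the two forming and breaking bonds have come 49% of their way at the saddle point; the 97 steps of its class computed alike show a median of 50%, eight of ten between 48% and 52%: this step lies at the lower edge of that span, within a point of its end. Halved at the median of their reaction energies, -1.7 kcal/mol, these steps show a median of 49% at the saddle points of the half with the lower reaction energies and of 50% in the other half: within a point of each other: in this class the two halves do not part; this step is of the half with the lower reaction energies. Three classes computed alike, in the order of their median reaction energies, each with that median and with the median of how far the bonds have come at its saddle points: a diimide reduction of an alkene, 229 steps: -71.4 kcal/mol, 21%; a [2+2] cycloaddition of two ketenes to a cyclobutane-1,3-dione, 68 steps: -27.8 kcal/mol, 39%; this step's class, 97 steps: -1.7 kcal/mol, 50%. Eight of ten or more of the steps of this step's class keep within 2 points of its median; allow for as much on a next step of the class.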